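`C[Si](C)(C)[N:6]=[N+:9]=[N-:5].C/[CH:3]=[CH:2]/C=O>>C[Si](C)(C)[N:6]1[N:9]=[N:5][C@@H:3](C)[C@@H:2]1C=O`

As drawn, one partner is an azide in which one outer nitrogen carries a trimethylsilyl group; the other is an alkene with a methyl group at one end and an aldehyde group at the other. Two bonds form, N6-C2 and N5-C3, and they join the azide's two outer nitrogens to the alkene's two carbons.

Where the path begins, the two partners lie side by side in one complex.

The IAO charges on the labelled atoms, at B3LYP-D3(BJ)/def2-SVP, in e, each at the reactant end of the path, at the transition state and at the product end: N6 -0.52, -0.40, -0.36; N9 0.34, 0.19, -0.01; N5 -0.26, -0.21, -0.20; C2 -0.20, -0.16, -0.09; C3 -0.06, -0.09, -0.03.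

N9 is the middle nitrogen of the azide, drawn with a formal positive charge between N6 and N5, and among the labelled atoms N9 has become more negative by 0.15 e on the way to the transition state, more than any other.

N6 is the nitrogen bonded to silicon, the one that meets the carbon next to the aldehyde group; on the way to the transition state N6 has become more positive by 0.12 e: the largest such shift among the labelled atoms.

By the transition state about half of the shift in charge on the labelled atoms has taken place.

Once more in the order reactant end of the path, transition state, product end, the bonds that change have these Wiberg orders (IAO basis, at B3LYP-D3(BJ)/def2-SVP): N6-C2 0.01, 0.36, 0.96; N5-C3 0.01, 0.46, 0.97; N6-N9 1.60, 1.50, 1.17; C2-C3 1.80, 1.39, 0.96; N9-N5 2.25, 2.00, 1.81.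

Over the bonds that form or break (N6-C2 and N5-C3), and not over those that only change their order, the synchronicity at the transition state comes to 0.88; at 1 all of them would have gone through the same share of their change in bond order.

The Wiberg orders of an atom's own changing bonds, summed at the reactant end of the path, then at the transition state, then at the product end: N9 (N6-N9 and N9-N5): 3.85, 3.50, 2.98, with a value at the transition state that is neither its lowest nor its highest by as much as 0.10; N6 (N6-C2 and N6-N9): 1.61, 1.86, 2.13, with a value at the transition state that is neither its lowest nor its highest by as much as 0.10.

The reacting atoms, three nitrogens and two carbons, form a ring of five atoms at the transition state, and reaching it from the azide and the alkene costs a barrier of 21.0 kcal/mol in electronic energy above the separated molecules at ωB97M-V/def2-TZVP//B3LYP-D3(BJ)/def2-SVP in the gas phase.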